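The question is how high the barrier of `CN1[CH2:3][C:4](Cl)=[C:6](C)[CH2:7]1>>Cn1[cH:3][c:4](Cl)[c:6](C)[cH:7]1.[H][H]` is, and which of its possible numbers the word barrier means. C3 and C7 are the two ring carbons bonded to the nitrogen, and the nitrogen carries a methyl group. H3 sits on C3, and C3 is bonded to C4, which bears the chlorine. H7 sits on C7, and C7 is bonded to C6, which bears a methyl group. C4 and C6 share the double bond of the reactant. The bonds H3-C3 and C7-H7 break, and H3-H7 forms. C3-C4 and C6-C7 each rise to a double bond, while C4-C6 drops to a single bond.

The step drawn here, read from left to right, is a loss of dihydrogen from a five-membered ring (a 1,4-elimination across the ring).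

The forecaster reasoned that the two hydrogens would have to approach each other across the nitrogen. The forecaster thought that their bonds to carbon would have to bend toward each other. The forecaster argued that trading two sigma bonds for one new sigma bond plus the ring pi system would be intrinsically unfavorable. The forecaster assumed that the chloro and methyl groups on C4 and C6 would change little. The forecaster concluded that the barrier would be very high. For the overall energy, the forecaster reasoned that giving up two strong bonds for one would be costly. The forecaster expected the gain of the aromatic pyrrole to outweigh that cost and leave the step downhill on the electronic surface.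

For the height of the climb, what follows is electronic energy at ωB97M-V/def2-TZVP on geometries from B3LYP-D3(BJ)/def2-SVP in the gas phase wherever nothing else is named, with each barrier counted from the reactant at its lowest located minimum. The calculation gives a barrier of 50.2 kcal/mol in electronic energy above the reactant at its lowest located minimum at ωB97M-V/def2-TZVP//B3LYP-D3(BJ)/def2-SVP in the gas phase. The blind forecast of 68.0 kcal/mol for the barrier in electronic energy above the reactant at its lowest located minimum at ωB97M-V/def2-TZVP//B3LYP-D3(BJ)/def2-SVP in the gas phase was 17.8 kcal/mol too high.

Other kinds of energy describe the same saddle point. The ladder starts with a barrier of 45.7 kcal/mol in electronic energy with zero-point energy above the reactant at its lowest located minimum at ωB97M-V/def2-TZVP//B3LYP-D3(BJ)/def2-SVP in the gas phase. Next stands a barrier of 45.3 kcal/mol in enthalpy above the reactant at its lowest located minimum at ωB97M-V/def2-TZVP//B3LYP-D3(BJ)/def2-SVP in the gas phase.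

The free energy of activation is the difference in Gibbs free energy between the saddle point and the reactant, the quantity that enters the rate of a step. That quantity comes to a barrier of 46.1 kcal/mol in free energy (harmonic, 1 atm) above the reactant at its lowest located minimum at ωB97M-V/def2-TZVP//B3LYP-D3(BJ)/def2-SVP in the gas phase, and the standard state brings a barrier of 46.1 kcal/mol in free energy (harmonic, 1 M) above the reactant at its lowest located minimum at ωB97M-V/def2-TZVP//B3LYP-D3(BJ)/def2-SVP in the gas phase. Another treatment of the low modes yields a barrier of 46.0 kcal/mol in free energy (low modes after Grimme, 1 atm) above the reactant at its lowest located minimum at ωB97M-V/def2-TZVP//B3LYP-D3(BJ)/def2-SVP in the gas phase and a barrier of 46.0 kcal/mol in free energy (low modes after Grimme, 1 M) above the reactant at its lowest located minimum at ωB97M-V/def2-TZVP//B3LYP-D3(BJ)/def2-SVP in the gas phase.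

The remaining variable is the method applied to unchanged structures. Side by side, the barrier in electronic energy above the reactant at its lowest located minimum in the gas phase, always with the saddle point and the minima on both sides as optimised at B3LYP-D3(BJ)/def2-SVP, comes to 47.8 kcal/mol at B3LYP-D3(BJ)/def2-SVP, 48.7 kcal/mol at B3LYP-D3(BJ)/def2-TZVP, 51.1 kcal/mol at ωB97X-D/def2-SVP, 51.5 kcal/mol at ωB97X-D/def2-TZVP and 50.2 kcal/mol at ωB97M-V/def2-TZVP. Going from B3LYP-D3(BJ)/def2-SVP to B3LYP-D3(BJ)/def2-TZVP//B3LYP-D3(BJ)/def2-SVP, in electronic energy in the gas phase, moves the barrier, counted from the reactant at its lowest located minimum, by 0.9 kcal/mol, which counts as about the same. Next, going from B3LYP-D3(BJ)/def2-SVP to ωB97X-D/def2-SVP//B3LYP-D3(BJ)/def2-SVP, in electronic energy in the gas phase, raises the barrier, counted from the reactant at its lowest located minimum, by 3.3 kcal/mol. Finally, going from B3LYP-D3(BJ)/def2-SVP to ωB97X-D/def2-TZVP//B3LYP-D3(BJ)/def2-SVP, in electronic energy in the gas phase, raises the barrier, counted from the reactant at its lowest located minimum, by 3.7 kcal/mol.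

What remains is where the step leads. The path ends with a 6.7 kcal/mol reaction energy in electronic energy between the minima at the two ends of the path at B3LYP-D3(BJ)/def2-SVP in the gas phase. The step comes to an 8.3 kcal/mol reaction energy in electronic energy between the minima at the two ends of the path at ωB97M-V/def2-TZVP//B3LYP-D3(BJ)/def2-SVP in the gas phase. The calculation adds a 9.8 kcal/mol reaction energy in electronic energy between the separate, relaxed molecules of the two sides at ωB97M-V/def2-TZVP//B3LYP-D3(BJ)/def2-SVP in the gas phase. The blind forecast of -8.0 kcal/mol for the reaction energy in electronic energy between the separate, relaxed molecules of the two sides at ωB97M-V/def2-TZVP//B3LYP-D3(BJ)/def2-SVP in the gas phase was 17.8 kcal/mol too low.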